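`CC(C)(C)[c:7]1[n:5][n:9](C)[c:2](=O)[o:1]1`

Bonds to make: none on the drawing; bonds to break: C7-O1 and N9-C2, in `CC(C)(C)[c:7]1[n:5][n:9](C)[c:2](=O)[o:1]1>>CC(C)(C)[C:7]#[N+:5][N-:9]C.O=[C:2]=[O:1]`. The step drawn here, read from left to right, is a loss of carbon dioxide from a 1,3,4-oxadiazol-2(3H)-one to a nitrile imine.

The reactant is a five-membered ring, read round as O1, C7, N5, N9, C2 and back to O1. C7 carries a tert-butyl group and has a double bond to N5 in a Kekulé drawing. N9 carries a methyl group. C2 is the carbonyl carbon, with its exocyclic oxygen, and stands between N9 and O1. Breaking C7-O1 and N9-C2 opens the ring at two places and divides it into two fragments. Of the five ring atoms, three end up in the nitrile imine and two in carbon dioxide. In the smaller fragment, C2-O1 rises to a double bond, and C2 ends with two double bonds to oxygen. The other fragment is the chain from C7 through N5 to N9. There C7-N5 is drawn as a triple bond, N5 bears a formal positive charge and N9 a formal negative charge. N9 ends with two neighbours, N5 and the methyl carbon; C7 ends with two, N5 and the tert-butyl carbon.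

One level serves throughout, B3LYP-D3(BJ)/def2-SVP, and the energies are electronic; every barrier is taken from the reactant at its lowest located minimum; every structure stays as optimised in the gas phase; a solvent model changes the energy alone. In the gas phase this step's barrier is 53.4 kcal/mol; in a conductor-like polarizable continuum model of acetonitrile it is 48.8 kcal/mol, and the shift is -4.6 kcal/mol. With 111 steps of this class counted, the shift of the barrier has -4.0 kcal/mol as its median and -5.4 kcal/mol to -2.7 kcal/mol as the span of eight in ten; this step is one of the counted; it lies within that span. Where a further step of this class comes in, the barrier in the gas phase less 4.0 kcal/mol serves as the estimate of the one in the conductor-like model of acetonitrile; the margin on that is 1.4 kcal/mol (so far does the span reach from its median); what the margin covers is the shift's spread among the counted steps, not a model's error. Taking this step as the case, 53.4 kcal/mol less 4.0 kcal/mol is 49.4 kcal/mol; the barrier computed in the conductor-like model of acetonitrile is 48.8 kcal/mol; the gap, 0.6 kcal/mol, lies inside the margin; with nothing taken off the gap would be 4.6 kcal/mol.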